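Study notes, reactant end, no bond changed yet. Two separate molecules sit here, `CC1=[N+]([O-])CCC1` and `C#CC1OCCO1`, and the labelled step is `C[C:5]1=[N+:2]([O-:7])CCC1.C1COC([C:1]#[CH:4])O1>>C[C@@:5]12CCC[N:2]1[O:7][CH:4]=[C:1]2C1OCCO1`.

In the first molecule a ring of five atoms holds C5, N2 and three methylene groups. C5 carries the methyl group and is double-bonded to N2. N2 carries O7, with the positive formal charge drawn on N2 and the negative one on O7. In the second molecule C1 and C4 share a triple bond. C4 is the terminal carbon and carries the hydrogen, while C1 carries the dioxolane ring through that ring's acetal carbon.

The step drawn here, read from left to right, is a 1,3-dipolar cycloaddition of a nitrone to an alkyne.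

Now compare the two sides of the drawing. Two bonds form: C5-C1 and O7-C4. C5-N2 drops to a single bond, and the triple bond C1-C4 is drawn as a double bond in the product. The product has a new ring of five atoms, made of N2, O7, C4, C1 and C5, and it shares C5-N2 with the old ring. C5 ends up with four neighbours: the methyl carbon, a ring methylene, N2 and C1. C4 keeps its hydrogen. The methyl group and the dioxolane ring are drawn alike on both sides, and the formal charges on N2 and O7 are gone from the product.

Now the path itself. Here the level is B3LYP-D3(BJ)/def2-SVP in the gas phase, energies are told in electronic energy and a barrier is measured from the complex of the two partners, save where something else is named. Bond orders are Wiberg bond orders in the IAO basis and charges are IAO charges.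

How far apart do C5 and C1 stand, and O7 and C4, near the start of the stretch? The point at 1% of the stretch of the path in which the bonds change has an electronic energy at B3LYP-D3(BJ)/def2-SVP in the gas phase of 7.2 kcal/mol above the complex of the two partners, with 2.73 Å for C5-C1 (bond order 0.05), 2.45 Å for O7-C4 (0.08).

Where does the transition state lie? The transition state is reached at 42% of the stretch of the path in which the bonds change.

How high is it? The calculation gives a barrier of 16.3 kcal/mol at B3LYP-D3(BJ)/def2-SVP in the gas phase, in electronic energy, above the complex of the two partners. Right beside it stands a barrier of 19.4 kcal/mol at ωB97M-V/def2-TZVP//B3LYP-D3(BJ)/def2-SVP in the gas phase, in electronic energy, above the complex of the two partners.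

Is this transition state early or late, going by the two forming bonds? Early or late is judged here by the bond orders: on average the two forming bonds have come 32% of their way at the transition state (early under 40%, late over 60%), which makes it early; the place on the way, in per cent of the stretch, is a second measure.

The path runs in one stage.

What do C5-C1 and O7-C4 look like near the close of the stretch? The point at 97% of the stretch of the path in which the bonds change has an electronic energy at B3LYP-D3(BJ)/def2-SVP in the gas phase of 25.8 kcal/mol below the complex of the two partners, with 1.63 Å for C5-C1 (bond order 0.91), 1.40 Å for O7-C4 (1.03).

At 97% of that stretch the path is not yet at its end: the energy there lies 13.7 kcal/mol above the minimum at the product end of the path. In the calculation the step has a -39.5 kcal/mol reaction energy at B3LYP-D3(BJ)/def2-SVP in the gas phase, in electronic energy, between the minima at the two ends of the path.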